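`CS(=O)(=O)[N:6]=[N+:1]=[N-:5].C/[CH:2]=[CH:4]/OC(F)(F)F`

Two bonds have to be made, N6-C2 and N5-C4, in the step `CS(=O)(=O)[N:6]=[N+:1]=[N-:5].C/[CH:2]=[CH:4]/OC(F)(F)F>>CS(=O)(=O)[N:6]1[N:1]=[N:5][C@H:4](OC(F)(F)F)[C@H:2]1C`. No bond is drawn as breaking. C2-C4 drops to a single bond, and N6-N1 drops to a single bond. N6 carries the sulfonyl group, C2 carries the methyl group, and C4 carries the oxygen of the trifluoromethoxy group. The two new bonds close a ring of five atoms: N6, N1, N5, C4 and C2. The step drawn here, read from left to right, is a 1,3-dipolar cycloaddition of an azide to an alkene.

How high is the climb to the saddle point, and from which point is it counted? Does the answer stay put when the level of theory changes? Any answer starts from a stated setting: the setting, unless another is named: electronic energy, ωB97M-V/def2-TZVP//B3LYP-D3(BJ)/def2-SVP, the gas phase, with a barrier measured from the separated molecules. The step meets a barrier that comes to 22.9 kcal/mol above the separated molecules, in electronic energy at ωB97M-V/def2-TZVP//B3LYP-D3(BJ)/def2-SVP in the gas phase.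

Two partners can also meet ahead of the saddle point, and the path has their complex as the minimum at its reactant end. What does the count give from there? From this second starting point the step shows a barrier that comes to 29.3 kcal/mol above the complex of the two partners, in electronic energy at ωB97M-V/def2-TZVP//B3LYP-D3(BJ)/def2-SVP in the gas phase. The two zeros can also be compared on the level that produced the geometries. Counted from the complex of the two partners the barrier in electronic energy at B3LYP-D3(BJ)/def2-SVP in the gas phase is 9.5 kcal/mol higher than counted from the separated molecules. Keep basis-set superposition in mind: with a double-zeta basis, partners that sit close use each other's basis functions, so the complex and the saddle point both come out a few kcal/mol too low relative to the separated molecules.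

The structures can stay fixed while the energy is worked out anew. What does each level make of one and the same saddle point? Level after level on the same structures (the saddle point and the minima on both sides, from B3LYP-D3(BJ)/def2-SVP), the barrier in electronic energy above the separated molecules in the gas phase reads 14.9 kcal/mol at B3LYP-D3(BJ)/def2-SVP, 23.0 kcal/mol at B3LYP/6-31G(d), 13.6 kcal/mol at B3LYP-D3(BJ)/6-31G(d), 20.3 kcal/mol at PBE0-D3(BJ)/def2-TZVP and 22.9 kcal/mol at ωB97M-V/def2-TZVP. How far does each of these move from the level of the geometry? In the first comparison, from B3LYP-D3(BJ)/def2-SVP to B3LYP/6-31G(d)//B3LYP-D3(BJ)/def2-SVP the barrier, counted from the separated molecules, rises by 8.1 kcal/mol; both barriers are in electronic energy in the gas phase. In the second, from B3LYP-D3(BJ)/def2-SVP to B3LYP-D3(BJ)/6-31G(d)//B3LYP-D3(BJ)/def2-SVP the barrier, counted from the separated molecules, falls by 1.3 kcal/mol; both barriers are in electronic energy in the gas phase. In the third, from B3LYP-D3(BJ)/def2-SVP to PBE0-D3(BJ)/def2-TZVP//B3LYP-D3(BJ)/def2-SVP the barrier, counted from the separated molecules, rises by 5.4 kcal/mol; both barriers are in electronic energy in the gas phase.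

What happens once a continuum surrounds the molecules? Two media remain to be asked about, each in two continuum models. At B3LYP-D3(BJ)/def2-SVP, in electronic energy, a conductor-like polarizable continuum model of acetonitrile in place of the gas phase raises the barrier, counted from the separated molecules, by 1.4 kcal/mol. At B3LYP-D3(BJ)/def2-SVP, in electronic energy, the SMD (solvation model based on density) continuum model of acetonitrile in place of the gas phase moves the barrier, counted from the separated molecules, by 0.6 kcal/mol: the two values count as about the same. At B3LYP-D3(BJ)/def2-SVP, in electronic energy, a conductor-like polarizable continuum model of toluene in place of the gas phase moves the barrier, counted from the separated molecules, by 0.8 kcal/mol: the two values count as about the same. At B3LYP-D3(BJ)/def2-SVP, in electronic energy, the SMD (solvation model based on density) continuum model of toluene in place of the gas phase moves the barrier, counted from the separated molecules, by 0.8 kcal/mol: the two values count as about the same.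

Where does the step lead? It leads to the ring `C[C@@H:2]1[C@@H:4](OC(F)(F)F)[N:5]=[N:1][N:6]1S(C)(=O)=O`, with the sulfonyl group on N6 and the methyl group on C2. The step has a reaction energy of -21.5 kcal/mol between the minima at the two ends of the path, in electronic energy at ωB97M-V/def2-TZVP//B3LYP-D3(BJ)/def2-SVP in the gas phase. The path also shows a reaction energy of -17.4 kcal/mol between the minima at the two ends of the path, in electronic energy at B3LYP-D3(BJ)/def2-SVP in the gas phase.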